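Which bonds must be made and broken in `COC(=O)C[N:4]=[N+:3]=[N-:1].FC(F)C[C:9]#[CH:8]>>COC(=O)C[n:4]1[n:3][n:1][cH:8][c:9]1CC(F)F`, and what stands on each side of the step?

The step drawn here, read from left to right, is a 1,3-dipolar cycloaddition of an azide to an alkyne.

Two bonds have to be made, N4-C9 and N1-C8. No two atoms bonded on the left are parted on the right; what is gone is the carbon-carbon triple bond of the alkyne, and C9 and C8 stand as neighbours in a ring. On the left are two molecules. The azide is the methyl ester of acetic acid with its methylene carbon bonded to a chain of three nitrogens: N4 is attached to that methylene, N3 is the central atom with a formal plus charge, and N1 is the terminal atom with a formal minus charge. The alkyne is terminal, with C8 at its open end and C9 joined to a methylene group whose neighbouring carbon bears two fluorine atoms. On the right is one molecule, a triazole with no formal charges as drawn, whose five-membered ring runs N4, N3, N1, C8, C9. In this ring, N4 carries the methylene of the ester group, C9 beside it carries the difluoroethyl chain, C8 carries a hydrogen, and N1 carries no substituent.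

Electronic energies in the gas phase are used throughout; only the level of the energy changes: the geometries are those of B3LYP-D3(BJ)/def2-SVP; each reaction energy is taken between the separate, relaxed molecules of the two sides. This step's reaction energy is -78.0 kcal/mol at B3LYP-D3(BJ)/def2-SVP and -68.6 kcal/mol at B3LYP-D3(BJ)/def2-TZVP, a shift of +9.4 kcal/mol. Over 427 counted steps of this class, the median shift is +8.2 kcal/mol and eight of ten fall between +7.1 kcal/mol and +9.3 kcal/mol; among those counted, this step lies over that span. For a further step of this class, add 8.2 kcal/mol to the value at B3LYP-D3(BJ)/def2-SVP, and the result estimates its reaction energy at B3LYP-D3(BJ)/def2-TZVP, usually to within 1.1 kcal/mol, as far as that span reaches from the median; the margin is on the shift between the two levels alone, not on how accurate either level is. On this step: -78.0 kcal/mol plus 8.2 kcal/mol gives -69.8 kcal/mol, against -68.6 kcal/mol at B3LYP-D3(BJ)/def2-TZVP; the difference, 1.2 kcal/mol, is outside the margin.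

How often such an estimate holds was counted on some computed cases of the class; for further cases it may hold less often.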